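In `CC[N+:5](=[CH2:6])[O-:3].C/[N:7]=[CH:9]/CC(F)F>>CC[N:5]1[CH2:6][C@H:9](CC(F)F)[N:7](C)[O:3]1`, where C6-C9 and O3-N7 form and C6-N5 and C9-N7 each drop to a single bond, how far is the barrier of this step corrected, and what margin does a further step need?

As drawn, from left to right, this step is a 1,3-dipolar cycloaddition of a nitrone to an imine. This way round is one of two ways in which these two partners could add; calculation alone does not settle which way such partners take in an experiment.

One partner is a nitrone: N5 carries an ethyl group and the oxygen O3, and it has a double bond to the methylene carbon C6, with a formal positive charge on N5 and a formal negative charge on O3. The other partner is an imine: N7 carries a methyl group and has a double bond to C9, and C9 carries one hydrogen and a difluoroethyl group. C6-C9 joins the methylene end of the nitrone to the imine carbon, and O3-N7 joins the nitrone oxygen to the imine nitrogen. The product is a neutral five-membered ring of N5, C6, C9, N7 and O3, with both formal charges gone. In it O3 stands between the two nitrogens, and C9 is a stereocentre.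

Both barriers count from the separated molecules, at B3LYP-D3(BJ)/def2-SVP in the gas phase, with geometries and harmonic frequencies of that level; in this class two molecules meet at the saddle point. The energy that vibrations keep at absolute zero, the zero-point energy, differs between starting point and saddle point: that difference is added to the electronic barrier. A correction of +1.6 kcal/mol leads from this step's barrier of 14.2 kcal/mol in electronic energy to 15.8 kcal/mol with zero-point energy. The corrections of 65 counted steps of the class have a median of +2.0 kcal/mol; four fifths lie from +1.6 kcal/mol to +2.2 kcal/mol; the step told here lies at the lower end of that range. The electronic barrier of a further step, raised by 2.0 kcal/mol, estimates the barrier with zero-point energy; the margin, 0.4 kcal/mol, was enough for at least four in five counted steps. The rule's answer for this step is 16.2 kcal/mol, the calculated barrier 15.8 kcal/mol; they part by 0.4 kcal/mol: inside the margin.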